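On seeing the two molecules, the forecaster pictured a single ring closure, in which a three-atom unit would add across a carbon-carbon double bond. The names come before anything else: partner A is `C[C:9]#[N+:1][O-:8]`, which bears N1, O8 and C9, and partner B is `[CH2:7]=[C:5](F)C(=O)OC`, which bears C5 and C7. As drawn, C9-C5 forms and O8-C7 forms, and the product `COC(=O)[C@@:5]1(F)[CH2:7][O:8][N:1]=[C:9]1C` holds a ring of five atoms. C5 carries the fluorine and the ester group, and C7 is a methylene end.

What would set the height of the barrier? The forecaster mistook C9 for the nucleophilic end of its molecule, which in a nitrile oxide is the oxygen, and reasoned that the ester group should make C7 the electrophilic carbon of the double bond. It reasoned that the natural pairing would therefore be the opposite of the one drawn. The forecaster expected this supposed mismatch, and the two groups that C5 has to keep while it becomes quaternary, to make the barrier higher than a matched pairing would show. It thought that the small size of the fluorine and of the methyl group on C9 should keep the climb from becoming prohibitive.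

What about the geometry? The forecaster expected the two new bonds to be unequal at the saddle point, with C9-C5 the longer one and O8-C7 the shorter one. It argued that the substituted, supposedly mismatched carbon should be the harder to reach and that the open methylene end should be the easier. Both contacts were expected to stand well off their final lengths. The forecaster reasoned that a ring closure releasing energy should perturb the three-atom unit only slightly at the saddle point.

Now each item has to be checked against a number, and geometry comes first. How long is the carbon-carbon contact? The optimised saddle point has C9-C5 measuring 2.19 Å at the transition state, against C9-C5 measuring 1.52 Å at the product end of the path. The blind forecast of 2.32 Å for C9-C5 at the transition state is 0.13 Å longer than the calculated value and counts as a hit. And the contact to oxygen? There the same structure shows O8-C7 measuring 2.16 Å. For this second distance, the forecast of 2.18 Å for O8-C7 is 0.02 Å longer than the calculated value and counts as a hit.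

Lengths alone do not tell how much bonding exists, and a convention is needed: the charges are IAO charges and the bond orders are of Wiberg's kind, in the IAO basis, at B3LYP-D3(BJ)/def2-SVP. By that count, C9-C5 has made 30% of its change in bond order at the transition state, and O8-C7 has made 32% of its change in bond order. On the place of the saddle point along the path: the blind forecast that the transition state would be early holds: the transition state is early.

What remains is the energy, and it has to be clear what is counted from where. To fix this, energies are given in free energy (harmonic, 1 atm) at M06-2X/def2-TZVP//B3LYP-D3(BJ)/def2-SVP in the gas phase, unless something else is named, and a barrier is counted from the complex of the two partners. The calculation gives a barrier in free energy (harmonic, 1 atm) above the complex of the two partners at M06-2X/def2-TZVP//B3LYP-D3(BJ)/def2-SVP in the gas phase that comes to 24.3 kcal/mol. As to the height, the blind forecast of 24.5 kcal/mol for the barrier in free energy (harmonic, 1 atm) above the complex of the two partners at M06-2X/def2-TZVP//B3LYP-D3(BJ)/def2-SVP in the gas phase lies 0.2 kcal/mol over the calculated value and counts as a hit.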